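`O=[c:2]1[o:9][n:8][c:5](-[c:6]2ccccc2OC(F)(F)F)[o:3]1`

Bonds to make and break here: C6-N8 is the one to make, and C6-C5, N8-O9 and C2-O3 are the three to break, in `O=[c:2]1[o:9][n:8][c:5](-[c:6]2ccccc2OC(F)(F)F)[o:3]1>>O=[C:2]=[O:9].FC(F)(F)Oc1cccc[c:6]1[N:8]=[C:5]=[O:3]`. The step drawn here, read from left to right, is a loss of carbon dioxide from a dioxazolone to an isocyanate (the Lossen type).

The reactant is one molecule, a dioxazolone carrying an aryl group. Its five-membered ring runs C2, O9, N8, C5, O3 and back to C2. C2 is the carbonyl carbon of the ring, with an exocyclic oxygen on it and the ring oxygens O9 and O3 on either side. N8 is bonded to O9 and drawn with a double bond to C5. C5 bears the aryl group through C6, the ipso carbon of a benzene ring. The carbon next to C6 on that benzene ring carries a trifluoromethoxy group, ortho to the bond at C6, and the other four ring positions hold hydrogen.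

Two ring bonds tie the carbon dioxide unit to the rest: N8-O9 and C2-O3. N8-O9 breaks and C2-O3 breaks, and C2 leaves with its exocyclic oxygen and O9, so the five-membered ring is gone. O9-C2 rises to a double bond, and C2 is now the central carbon of carbon dioxide, with two double bonds to oxygen.

The second fragment keeps N8, C5 and O3. C6-C5 breaks and C6-N8 forms, so the aryl carbon C6 now bears nitrogen where the reactant had carbon. C5-O3 rises to a double bond. C5 now bears N8 and O3 by double bonds, which makes the isocyanate group on the benzene ring, with the trifluoromethoxy group ortho to it.

Both barriers are electronic energies in the gas phase, counted from the reactant at its lowest located minimum, on geometries from B3LYP-D3(BJ)/def2-SVP. The barrier of this step: 47.4 kcal/mol at M06-2X/def2-TZVP; 42.7 kcal/mol at ωB97M-V/def2-TZVP; the move, -4.7 kcal/mol. In its class, 132 steps computed alike, the same change comes to -4.2 kcal/mol in the median and to between -4.8 kcal/mol and -3.6 kcal/mol in eight of ten: this step lies inside that span. The barrier at M06-2X/def2-TZVP with the class's median added came within 0.6 kcal/mol of the barrier at ωB97M-V/def2-TZVP in eight of ten or more of these steps: allow for as much on a next step of the class. For this step too the sum came within the allowance: 43.2 kcal/mol, 0.5 kcal/mol from its barrier at ωB97M-V/def2-TZVP.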